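`COC(=O)[C:2]1(C(=O)OC)[CH2:1][N:4]1c1cc(F)cc(F)c1`

Two methyl ester groups sit on C2, C1 is a methylene group, and a phenyl ring with fluorine atoms at both meta positions sits on N4, in the labelled reaction `COC(=O)[C:2]1(C(=O)OC)[CH2:1][N:4]1c1cc(F)cc(F)c1>>COC(=O)[C-:2](C(=O)OC)[N+:4](c1cc(F)cc(F)c1)=[CH2:1]`. As drawn, from left to right, this step is a ring opening of an aziridine to an azomethine ylide.

What is the reactant? The molecule `COC(=O)[C:2]1(C(=O)OC)[CH2:1][N:4]1c1cc(F)cc(F)c1` holds a three-membered ring of two carbons and one nitrogen. Its ring atoms are C1, C2 and N4. C2 carries both ester groups through their carbonyl carbons and bears no hydrogen. C1 carries two hydrogens. N4 carries the phenyl ring as its third substituent. Every atom of this molecule is drawn without a formal charge.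

Which bonds change? C2-C1 breaks. This is the ring bond between the two carbons, and the ring is lost with it. N4-C1 rises to a double bond. The third ring bond, between the nitrogen and the carbon with the esters, is drawn as a single bond on both sides of the arrow. The two sides hold the same atoms, and the ester groups, the fluorine atoms and the phenyl ring are drawn alike on both.

What is new in the product? In `[CH2:1]=[N+:4](c1cc(F)cc(F)c1)[C-:2](C(=O)OC)C(=O)OC`, the methylene carbon C1 is bound to N4 alone among the heavy atoms, through the new double bond, and it keeps its two hydrogens. N4 bears a positive formal charge. C2, still holding both ester groups, bears a negative formal charge, and the two opposite charges stand on neighbouring atoms.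

Geometries from B3LYP-D3(BJ)/def2-SVP; on them electronic energies in the gas phase, barriers from the reactant at its lowest located minimum. This step's barrier is 29.3 kcal/mol at B3LYP-D3(BJ)/def2-SVP and 29.1 kcal/mol at B3LYP-D3(BJ)/def2-TZVP: it moves by -0.2 kcal/mol. Over 57 steps of the class, computed alike, that change has a median of +0.6 kcal/mol; its middle eight tenths run from 0.0 kcal/mol to +0.6 kcal/mol: this step lies under the lower end of that span. For a next step of this class computed alike: add the class's median to the barrier at B3LYP-D3(BJ)/def2-SVP and allow for 0.6 kcal/mol: so near the sum came to the barrier at B3LYP-D3(BJ)/def2-TZVP in eight of ten or more of these steps. For this step the sum did not come within the allowance: 29.9 kcal/mol, 0.8 kcal/mol from its barrier at B3LYP-D3(BJ)/def2-TZVP.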